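Student: How does the radical carbon of this chain attach to methyl acrylate, and what does that cost?

Tutor: How far apart are the two reacting carbons at the top of the barrier? Let us work toward that from the drawing: `C1[C@H](CS[C@H](S1)c1ccc(C#CC[CH2:8])cc1)C(C)(C)C.C([CH:3]=[CH2:4])(=O)OC>>[CH2:8](CC#Cc1ccc(cc1)[C@H]1SC[C@H](CS1)C(C)(C)C)[CH2:4][CH:3]C(=O)OC`.

As drawn, the step is an attack of a carbon radical on an alkene bearing an acceptor group.

Now read the structures. In the substrate, C8 is a methylene end carrying the unpaired electron. One further methylene group separates C8 from a triple bond, and that triple bond is joined to a benzene ring. The opposite position of the benzene ring carries a six-membered ring with two sulfur atoms and a tert-butyl group. In the methyl acrylate, C4 is the bare methylene end of the alkene, and C3 carries the ester group. Between the two sides of the drawing, C8-C4 forms and C4-C3 falls to a single bond. In the product, the unpaired electron is drawn on C3, beside the ester group.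

Two questions come next. How close are C8 and C4 at the saddle point, and how much has C4-C3 stretched there?

The optimised transition state has C8-C4 of length 2.36 Å in the transition structure and a C4-C3 distance of 1.35 Å at the saddle. For comparison, the alkene of the reactants has C4-C3 at 1.32 Å at the path's reactant end. The product has C8-C4 at 1.54 Å at the end of the path and a C4-C3 distance of 1.48 Å in the path's last minimum.

What does reaching that geometry cost, and where does the step come out?

Geometries and energies were obtained with the neural network potential OrbMol v2. Throughout, numbers mean gas-phase electronic energy, measured from the partners' complex. The addition of C8 to C4 faces a 3.9 kcal/mol barrier. For the whole step, the computation shows a -31.3 kcal/mol reaction energy, from start to end of the path. Just one starting conformer and arrangement of the partners was followed. The potential was fitted to ωB97M-V with def2-TZVPD.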